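Notes to self on one step, as drawn: `C[CH:9](C)[N:8]1C[C:2]1(C)[OH:3]>>C[C:2]1=[N:8]C1.C[CH:9](C)[OH:3]`.

The forecaster thought the isopropyl group would walk from N8 over to O3, with O3 leaving C2 in the same move. Reading the drawing: N8, C2 and an unlabelled methylene carbon form a three-membered ring. C2 carries a methyl group and the hydroxyl oxygen O3, and N8 carries the isopropyl group through its central carbon C9. On the product side C2-N8 rises to a double bond in that ring, C9-O3 forms, and C9-N8 and O3-C2 break. The second product keeps C9 with its two methyl groups and has O3 as its hydroxyl oxygen.

The forecaster judged a four-center transfer of a saturated carbon between two heteroatoms to be costly. It pictured the migrating carbon forced into a partly pentacoordinate arrangement with poor overlap. A barrier in the range of neutral alkyl shifts through tight four-center geometries was what it expected. The forecaster argued that forming the ring imine and losing a full carbon-oxygen bond on C2 would make the step uphill. The transition state should then be late, sitting toward the product side. The forecaster expected C9-N8 to be already long at that point. O3-C2 should be stretched past a normal single bond and yet not gone.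

Now the climb, and what it is counted from. Barriers are counted from the minimum at the reactant end of the path; unless something else is named they are given in electronic energy, in the gas phase, at ωB97M-V/def2-TZVP//B3LYP-D3(BJ)/def2-SVP. Keeping the structures of the saddle point and of the minima on both sides as B3LYP-D3(BJ)/def2-SVP gave them, the barrier in electronic energy above the minimum at the reactant end of the path in the gas phase is 89.9 kcal/mol at B3LYP-D3(BJ)/def2-SVP, 96.8 kcal/mol at M06-2X/def2-TZVP and 94.0 kcal/mol at ωB97M-V/def2-TZVP. The blind forecast of 52.0 kcal/mol for the barrier in electronic energy above the minimum at the reactant end of the path at ωB97M-V/def2-TZVP//B3LYP-D3(BJ)/def2-SVP in the gas phase lies 42.0 kcal/mol under the calculated value.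

What does the saddle point look like? The optimised structure has a single imaginary frequency of 429i cm-1, and its reacting atoms form a ring of four atoms. Take the nitrogen end of the migrating carbon next. The calculation gives C9-N8 at 1.46 Å at the reactant end of the path and C9-N8 at 2.54 Å at the transition state. The forecast of 2.15 Å for C9-N8 is 0.39 Å shorter than the calculated value.

And the oxygen that leaves the ring carbon? Here the geometries have O3-C2 at 1.40 Å at the reactant end of the path and O3-C2 at 1.51 Å at the transition state. The forecast of 1.95 Å for O3-C2 is 0.44 Å longer than the calculated value.

The new bond at the migrating carbon comes next, with C9-O3 at 2.03 Å and C9-O3 at 1.43 Å at the product end of the path. In the imaginary mode, the motion divides up as well: of the stretching of the three forming and breaking bonds in the imaginary mode, C9-O3 makes up 70%.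

Now to the bonding at the saddle point. The bond orders are of Wiberg's kind, in the IAO basis and the charges are IAO charges, at B3LYP-D3(BJ)/def2-SVP. The two breaking bonds stand at a bond order of 0.29 for C9-N8 at the transition state and a bond order of 0.77 for O3-C2. For the forming bond and the ring bond, the values are a bond order of 0.37 for C9-O3 and a bond order of 1.15 for C2-N8. Charges on the ring nitrogen go with this: N8 carries -0.31 e on N8 at the reactant end of the path and -0.53 e on N8 at the transition state.

Is the path one move or several? Here the path runs in one stage. Which bond moves sooner along it? Along the path C9-N8 changes before C9-O3, and along the path C9-N8 changes before O3-C2.

How far has each bond come at the saddle point? C9-N8 has made 71% of its change in bond order at the transition state. For the two bonds at O3, C9-O3 has made 38% of its change in bond order, and O3-C2 has made 22% of its change in bond order. The step has a synchronicity of 0.69 at the transition state. On average the three forming and breaking bonds stand at 44% of their change in bond order at the transition state. The blind forecast that the transition state would be late does not hold: the saddle point is central.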